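`C[Si](C)(C)[C:7](=[CH2:9])[CH-:6][N+:3]#[C:2]C>>C[Si](C)(C)[C:7]1=[CH:6][N:3]=[C:2](C)[CH2:9]1`

`C[C:2]#[N+:3][CH-:6][C:7](Cl)=[CH2:9]>>C[C:2]1=[N:3][CH:6]=[C:7](Cl)[CH2:9]1`

Each of the two reactions drawn here, read from left to right, is a 1,5-electrocyclisation of a C-vinyl nitrile ylide.

One change separates the two structures: C7 carries a trimethylsilyl group in the trimethylsilyl member and a chlorine atom in the chloro member. Everything else is shared. Each reactant is an open chain of five atoms, running C9, C7, C6, N3, C2, with a methyl group on C2. C9 is a terminal methylene carbon, doubly bonded to C7. C6 bears one hydrogen and the formal negative charge. N3 bears the formal positive charge and is triply bonded to C2. The two chain ends join: C2-C9 forms, and no bond breaks. In the same step, C6-C7 rises to a double bond, C7-C9 drops to a single bond, and C2-N3 drops to a double bond. The varied group stands on neither end of the new bond: its carbon, C7, is next to C9. Each product is a neutral five-membered ring of C2, N3, C6, C7 and C9, with nitrogen as its one heteroatom and C9 as the ring methylene between C2 and C7. The methyl group remains on C2, and the varied group remains on C7.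

All barriers here come from one level, B3LYP-D3(BJ)/def2-SVP, in the gas phase; gaps of 1.0 kcal/mol or less are left uncalled; the two barriers have one kind of zero: the reactant at its lowest located minimum; one set of geometries, from B3LYP-D3(BJ)/def2-SVP, serves both kinds of energy, and the harmonic frequencies come from there too; 298.15 K and 1 atm, ideal gas, are the conditions of the free energies.

The trimethylsilyl member comes to a barrier of 13.4 kcal/mol in electronic energy, the chloro member to one of 14.2 kcal/mol, a gap of 0.8 kcal/mol: too close to call.

In free energy the barrier is 12.6 kcal/mol for the trimethylsilyl member and 15.2 kcal/mol for the chloro member, a gap of 2.6 kcal/mol with the trimethylsilyl member as the lower.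

The barriers move by -0.8 kcal/mol for the trimethylsilyl member and by +1.0 kcal/mol for the chloro member between electronic energy and free energy; the gap, the chloro member's barrier less the trimethylsilyl member's, goes from +0.8 kcal/mol to +2.6 kcal/mol: a move of 1.8 kcal/mol.

With 112 pairs of 98 reactions of this class counted, the sizes of the moves have these medians: 0.8 kcal/mol for a barrier, 0.4 kcal/mol for a gap; for eight of ten gaps the move is 1.1 kcal/mol or less; among the 57 pairs with a called gap in electronic energy the order is the same in free energy for 43, the other way round for 1 and too close to call for 13; the count holds this pair too.

Turning to a further pair of the class, what the gap is in electronic energy serves as the estimate in free energy, and 1.1 kcal/mol is what eight of ten keep within; a single barrier is another matter: its median move, 0.8 kcal/mol, is at least twice the gap's, 0.4 kcal/mol; how true the harmonic treatment is lies outside these numbers.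

With 1.8 kcal/mol, the move of this pair's gap lies beyond the 1.1 kcal/mol that eight of ten keep; and an order that cannot be called in electronic energy is called in free energy: the lower barrier is the trimethylsilyl member's.

How often such an estimate holds was counted on some computed cases of the class; for further cases it may hold less often.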